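Notes to self on a methyl shift, told as a blind forecast and then the calculation. The forecaster could see the two drawn structures, the list of bonds that change, the level and the medium. It could see no energy, no distance and no bond order. The reaction is `C[C:3](N)([C:1](N)=[C:9]=N)[CH3:7]>>[H]/N=[C:9](\[C:1](N)=[C:3](/C)N)[CH3:7]`.

What the drawings give on their own. In the reactant `C[C:3](N)([C:1](N)=[C:9]=N)[CH3:7]`, C3 is a saturated carbon bearing two methyl groups, an amino group and C1. C1 bears an amino group too and is drawn with a double bond to C9, which in turn is drawn with a double bond to nitrogen. In the product `[H]/N=[C:9](\[C:1](N)=[C:3](/C)N)[CH3:7]`, the methyl carbon C7 sits on C9. C7-C3 breaks and C7-C9 forms. C1-C9 drops to a single bond, and C1-C3 rises to a double bond. The reacting atoms C7, C3, C1 and C9 make a ring of four at the saddle point.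

Now the forecast. The forecaster reasoned that a methyl group bridging two carbons has only one orbital to bond with both. It thought this should make the shift intrinsically difficult. The forecaster argued that the amino group on C3 could stabilise positive charge building up there. It pictured the methyl group leaving with partial carbanion character, and it thought C9 would accept such a group readily. The forecaster concluded that this polarisation should bring the barrier below that of an unassisted alkyl shift. It expected the old carbon-carbon bond to be largely broken before the new one forms. On position, the forecaster judged that both partial bonds would be long and of like length, so it guessed a central transition state. It expected C7-C3 to be stretched somewhat less than the forming C7-C9 contact.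

Then the calculation, geometry before energy. At the saddle point it gives C7-C3 at 2.27 Å and C7-C9 at 2.13 Å at the transition state. A word on terms: by bond order is meant the Wiberg bond order in the IAO basis, by charge the IAO charge, at B3LYP-D3(BJ)/def2-SVP on the data set's geometries. The bridging methyl carbon has a C7-C3 bond order of 0.35 at the transition state and a C7-C9 bond order of 0.42. The backbone of the four-membered ring shows a C1-C9 bond order of 1.46 and a C1-C3 bond order of 1.13. On how far each has come: C7-C3 has made 65% of its change in bond order, and C7-C9 has made 41% of its change in bond order. For the pair, on average the two forming and breaking bonds stand at 53% of their change in bond order. On the charges of the three carbons, the calculation gives a charge of -0.54 e on C7, a charge of 0.19 e on C3 and a charge of 0.14 e on C9.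

For the energies a convention is needed: energies are given in electronic energy at B3LYP-D3/TZVP in the gas phase, unless something else is named, and a barrier is counted from the reactant as the data set optimised it on its own. The saddle point and the energies, at B3LYP-D3/TZVP, come from the RGD1 data set, which assigned the saddle point to this reaction with a trained classifier and reports no path followed from it at a DFT level; ours, on the data set's geometries, are the bond orders and charges, at B3LYP-D3(BJ)/def2-SVP. The data set lists this step in the opposite direction: the side told here as the reactant is the one that it lists as the product, and the barrier told here is counted from the data set's own energies of the saddle point and of that side. The calculation gives a barrier in electronic energy at B3LYP-D3/TZVP in the gas phase (above the reactant as the data set optimised it on its own) that comes to 62.0 kcal/mol. Between the two sides it gives a reaction energy of -15.4 kcal/mol in electronic energy at B3LYP-D3/TZVP in the gas phase (between the molecules of the two sides, each as the data set optimised it on its own). For the way back it gives a 77.5 kcal/mol reverse barrier in electronic energy at B3LYP-D3/TZVP in the gas phase (above the product as the data set optimised it on its own).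

Verdicts, item by item. On the barrier: the blind forecast of 40.0 kcal/mol for the barrier in electronic energy at B3LYP-D3/TZVP in the gas phase (above the reactant as the data set optimised it on its own) lies 22.0 kcal/mol under the calculated value. On the breaking bond: the blind forecast of 2.02 Å for C7-C3 at the transition state is 0.25 Å shorter than the calculated value. On the forming bond: the forecast of 2.12 Å for C7-C9 is 0.01 Å shorter than the calculated value and counts as a hit. On the position of the saddle point: the blind forecast that the transition state would be central holds: the transition state is central.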